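The forecaster pictured the step as a shift of a formyl group from carbon to oxygen. The drawn structures show what has to happen. In the reactant `C[C:8](=[O:6])[C:3](O)(O)[CH:4]=O` the formyl carbon C4 is bonded to C3, the carbon that carries the two hydroxyl groups. C3 is bonded in turn to the ketone carbon C8, which carries a methyl group and the oxygen O6. In the product `C[C:8]([O:6][CH:4]=O)=[C:3](O)O` the formyl carbon sits on O6. So C4-O6 forms and C3-C4 breaks. On paper C3-C8 rises to a double bond and C8-O6 drops to a single bond. The reacting atoms C3, C8, O6 and C4 close a ring of four atoms at the transition state.

The forecaster reasoned that a migration through four centres would be costly because the geometry should force poor orbital overlap. It reasoned further that the substituents would help here. The two hydroxyl groups on C3 were expected to feed lone-pair density into the carbon that gives up its partner, so that this end should be stabilised as it departs. The formyl carbon was expected to be electrophilic enough for ready capture by the ketone oxygen. That oxygen was thought to be nucleophilic on the mistaken premise that the neighbouring diol carbon should push density toward C8; the saturated C3 in fact withdraws density inductively. The methyl group was expected to count for nothing much. The forecaster concluded that the barrier would be real and would stay under that of an unassisted shift of this kind.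

On geometry, the forecaster pictured C4 bridging between C3 and O6, with both changing bonds expected to be stretched. The forecaster argued that the carbon-carbon bond would be the longer of the two at the saddle point, on the mistaken premise that it should be both the stronger and the longer one at the start, where C4 and O6 are in fact unbonded and farther apart than C3 and C4. The forecaster assumed that the product would be a stabilised ester, so that the transition state should lie midway along the path.

The geometry comes before the energy. The optimised reactant has a C3-C4 distance of 1.54 Å at the reactant end of the path, and the saddle point shows a C3-C4 distance of 1.96 Å at the transition state. The forecast of 2.05 Å for C3-C4 is 0.09 Å longer than the calculated value and counts as a hit. The other contact of the migrating carbon is the one to oxygen. For this bond the calculation finds a C4-O6 distance of 1.62 Å, on the way to a C4-O6 distance of 1.36 Å at the product end of the path. On this length, the blind forecast of 1.95 Å for C4-O6 at the transition state is 0.33 Å longer than the calculated value.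

How far has each bond changed at that point? A convention is needed for the answer: the bond orders are of Wiberg's kind, in the IAO basis and the charges are IAO charges, at B3LYP-D3(BJ)/def2-SVP. The migrating carbon keeps a C3-C4 bond order of 0.44 at the transition state and already has a C4-O6 bond order of 0.63. The two remaining edges of the ring show a C3-C8 bond order of 1.16 and a C8-O6 bond order of 1.34. Expressed as progress, C4-O6 has covered 59% of the way to its product bond order, and C3-C4 has covered 52% of the way to its product bond order. On average the two forming and breaking bonds stand at 56% of their change in bond order. Along the path the bonds change in one stage. As to where the saddle point lies, the blind forecast that the transition state would be central holds: the saddle point is central.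

The charges on the three atoms at the heart of the shift can be followed from the reactant end to the saddle point. The formyl carbon appears as C4 with a charge of 0.24 e at the reactant end of the path and as C4 with a charge of 0.27 e at the transition state. The diol carbon is C3 with a charge of 0.32 e at the reactant end of the path and C3 with a charge of 0.29 e at the transition state. The ketone oxygen is O6 with a charge of -0.39 e at the reactant end of the path and O6 with a charge of -0.34 e at the transition state.

What remains is the energy, and its convention is stated once: barriers are counted from the minimum at the reactant end of the path; unless something else is named they are given in electronic energy, in the gas phase, at M06-2X/def2-TZVP//B3LYP-D3(BJ)/def2-SVP. The two ends of the path are separated by a 0.8 kcal/mol reaction energy in electronic energy between the minima at the two ends of the path at M06-2X/def2-TZVP//B3LYP-D3(BJ)/def2-SVP in the gas phase. Passing through the ring of four atoms costs a barrier of 49.2 kcal/mol in electronic energy above the minimum at the reactant end of the path at M06-2X/def2-TZVP//B3LYP-D3(BJ)/def2-SVP in the gas phase. The blind forecast of 31.0 kcal/mol for the barrier in electronic energy above the minimum at the reactant end of the path at M06-2X/def2-TZVP//B3LYP-D3(BJ)/def2-SVP in the gas phase lies 18.2 kcal/mol under the calculated value.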